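What did the forecaster have in hand? The drawn structures, the list of bonds that change, and the method; no energy, no distance, no optimised geometry. The reactant is `CCOC(C)C`, labelled `CC[O:2][CH:9](C)[CH3:7]`. C9 carries the oxygen O2, a methyl group, the hydrogen H9 and the methyl carbon C7. On the product side stand `C[C-:9]=[O+:2]CC` and methane, `[CH4:7]`. Read from the drawings, C9-H9 breaks, C9-C7 breaks, and C7-H9 forms, so that H9 leaves C9 on the departing methyl carbon. C9, H9 and C7 make up a three-membered ring at the saddle point, with O2 outside it.

How did the reasoning run from there? The forecaster pictured C9 left behind as a divalent carbon supported by the lone pair of its oxygen neighbour. The forecaster reasoned that two bonds are given up for one bond made, and that the saddle point should therefore lie near the products. The reverse step, insertion of the divalent carbon into methane, was expected to cost something of its own, so the forward barrier should stand somewhat above the reaction energy. For the geometry, the forecaster pictured H9 bridging C9 and C7. The new bond to C7 was expected to be still long, and the old bond to C9 was expected to be stretched without being severed.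

What has to be known to test this? The place of the hydrogen comes up at once. In the optimised saddle point one finds C7-H9 at 1.47 Å at the transition state, against C7-H9 at 1.10 Å at the product end of the path. The blind forecast of 1.45 Å for C7-H9 at the transition state came out 0.02 Å too short, which counts as a hit. And the bond that H9 gives up? It starts as C9-H9 at 1.11 Å at the reactant end of the path, and the saddle point has C9-H9 at 1.21 Å at the transition state. On this distance, the forecast of 1.30 Å for C9-H9 came out 0.09 Å too long, which counts as a hit. The third side of the ring is the carbon-carbon bond, which goes from C9-C7 at 1.53 Å at the reactant end of the path to C9-C7 at 2.32 Å at the transition state.

Distances alone do not tell how far a bond has changed; a bond-order measure is needed. Throughout, by bond order is meant the Wiberg bond order in the IAO basis, by charge the IAO charge, at B3LYP-D3(BJ)/def2-SVP. By this measure C7-H9 has covered 30% of the way to its product bond order at the transition state, and C9-H9 has covered 31% of the way to its product bond order. For the carbon-carbon bond, C9-C7 has covered 46% of the way to its product bond order. On average the three forming and breaking bonds stand at 36% of their change in bond order. The oxygen side appears as O2-C9 with a bond order of 1.19. Where on the path does that place the saddle point? The blind forecast that the transition state would be late does not hold: the saddle point is early.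

How high is the climb? A convention must be fixed beforehand: what follows is electronic energy at M06-2X/def2-TZVP on geometries from B3LYP-D3(BJ)/def2-SVP in the gas phase wherever nothing else is named, with each barrier counted from the minimum at the reactant end of the path. The two ends of the path are separated by a reaction energy of 59.5 kcal/mol in electronic energy between the minima at the two ends of the path at M06-2X/def2-TZVP//B3LYP-D3(BJ)/def2-SVP in the gas phase. The calculation yields a barrier in electronic energy above the minimum at the reactant end of the path at M06-2X/def2-TZVP//B3LYP-D3(BJ)/def2-SVP in the gas phase that comes to 87.2 kcal/mol. As to that height, the blind forecast of 82.0 kcal/mol for the barrier in electronic energy above the minimum at the reactant end of the path at M06-2X/def2-TZVP//B3LYP-D3(BJ)/def2-SVP in the gas phase came out 5.2 kcal/mol too low.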